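Student: when someone quotes the barrier for this cycloaddition, which number do they mean?

Tutor: Start with the structures. The dipole is `[N-:5]=[N+:8]=[O:6]`, three atoms in a row, with N5 at one end, O6 at the other and N8 between them. Its partner is `[CH2:4]=[CH:3]CN1C(=O)C=CC1=O`. The reacting alkene is C3-C4, where C4 is a terminal methylene carbon and C3 carries a methylene group that leads to the nitrogen of the imide ring. The imide's own double bond takes no part. O6-C3 forms and N5-C4 forms, so a five-membered ring closes, giving `O=C1C=CC(=O)N1C[C@@H]1CN=NO1`.

The forecaster reasoned that this linear dipole would be costly to bend. It thought that the orbital interaction with an unactivated alkene should be weak. The forecaster judged the imide to be insulated by the methylene group, so it expected no help from there. The barrier should therefore be high for a cycloaddition. For the reaction energy, the forecaster argued that trading two pi bonds for two sigma bonds should release energy, but that giving up the stable dipole and making a weak oxygen-nitrogen link would erode the gain.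

Now a convention is needed: what follows is electronic energy at ωB97M-V/def2-TZVP on geometries from B3LYP-D3(BJ)/def2-SVP in the gas phase wherever nothing else is named, with each barrier counted from the separated molecules. The saddle point then has a barrier in electronic energy above the separated molecules at ωB97M-V/def2-TZVP//B3LYP-D3(BJ)/def2-SVP in the gas phase that comes to 27.3 kcal/mol. On that height, the blind forecast of 33.0 kcal/mol for the barrier in electronic energy above the separated molecules at ωB97M-V/def2-TZVP//B3LYP-D3(BJ)/def2-SVP in the gas phase lies 5.7 kcal/mol over the calculated value. The product side shows a reaction energy of -13.9 kcal/mol in electronic energy between the separate, relaxed molecules of the two sides at ωB97M-V/def2-TZVP//B3LYP-D3(BJ)/def2-SVP in the gas phase. The blind forecast of -22.0 kcal/mol for the reaction energy in electronic energy between the separate, relaxed molecules of the two sides at ωB97M-V/def2-TZVP//B3LYP-D3(BJ)/def2-SVP in the gas phase lies 8.1 kcal/mol under the calculated value.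

Now walk through the kinds of energy in turn. With vibrations at rest included, going from electronic energy to electronic energy with zero-point energy at B3LYP-D3(BJ)/def2-SVP in the gas phase raises the barrier, counted from the separated molecules, by 1.1 kcal/mol. With the thermal terms included, going from electronic energy to enthalpy at B3LYP-D3(BJ)/def2-SVP in the gas phase moves the barrier, counted from the separated molecules, by 0.3 kcal/mol, which counts as about the same. With the harmonic entropy, going from electronic energy to free energy (harmonic, 1 atm) at B3LYP-D3(BJ)/def2-SVP in the gas phase raises the barrier, counted from the separated molecules, by 12.1 kcal/mol. The treatment after Grimme lets each vibration's entropy lie between that of a harmonic oscillator and that of a free rotor, closer to the rotor the softer the vibration, while zero-point energy and enthalpy stay harmonic. In that treatment the calculation finds a barrier in free energy (low modes after Grimme, 1 atm) above the separated molecules at ωB97M-V/def2-TZVP//B3LYP-D3(BJ)/def2-SVP in the gas phase that comes to 39.9 kcal/mol. Changing the standard state leads to a barrier in free energy (low modes after Grimme, 1 M) above the separated molecules at ωB97M-V/def2-TZVP//B3LYP-D3(BJ)/def2-SVP in the gas phase that comes to 38.0 kcal/mol.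

Finally, the starting point of the count. The two partners can form a complex, and the same saddle point then has a barrier in electronic energy above the complex of the two partners at ωB97M-V/def2-TZVP//B3LYP-D3(BJ)/def2-SVP in the gas phase that comes to 31.7 kcal/mol. At the level of the geometries, counted from the complex of the two partners the barrier in electronic energy at B3LYP-D3(BJ)/def2-SVP in the gas phase is 5.8 kcal/mol higher than counted from the separated molecules. One caution: in a basis of this size each partner borrows the other's basis functions once the two are close, which lowers the complex and the transition state by a few kcal/mol against the separated molecules (basis-set superposition).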